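Read as drawn, the reaction `O=Cc1cccc([C:7]#[N+:8][S-:1])c1.N#C[C:3]#[C:2]C#N>>N#C[c:3]1[c:7](-c2cccc(C=O)c2)[n:8][s:1][c:2]1C#N` places its aryl and cyano substituents directly on the atoms that take part. In one partner, `O=Cc1cccc([C:7]#[N+:8][S-:1])c1`, C7 carries a benzene ring, and that ring also bears an aldehyde group in the meta position, with one ring carbon between the two substituted positions. From C7 a short chain runs through N8 to S1. C7 and N8 are joined by a triple bond, N8 bears a formal positive charge, and S1, at the end of the chain, bears a formal negative charge. In the other partner, `N#C[C:3]#[C:2]C#N`, C3 and C2 are joined by a triple bond and each carries one cyano group, so the alkyne has the same substituent at both ends. As drawn, the two ends of the alkyne are alike, and only the labels tell them apart: pairing C7 with C3 or with C2 gives one and the same product.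

The two sides of the arrow show what has to be made. C7-C3 forms and S1-C2 forms, two new bonds that tie both ends of the chain across the two carbons of the alkyne. Counting round the product `N#C[c:2]1[s:1][n:8][c:7](-c2cccc(C=O)c2)[c:3]1C#N`, S1, N8, C7, C3 and C2 make a five-membered ring, in which S1 stays bonded to N8 and gains C2 as its second neighbour. C7-N8 and C3-C2, triple bonds in the reactants, are ring bonds in the product. Around that ring the benzene ring stays on C7, and a cyano group stays on each of C3 and C2. The aldehyde group and both cyano groups pass through the reaction intact: none of their bonds stands among those that change.

No structure was relaxed in a solvent: each number there rests on single points at the gas-phase geometries and is set against the gas phase; energies are electronic, at B3LYP-D3(BJ)/def2-SVP, the barrier counted from the complex of the two partners; 0.5 kcal/mol or less counts as about the same. The calculation finds a barrier of 9.5 kcal/mol in the gas phase for this step. For acetonitrile, the conductor-like model lowers the barrier by 0.7 kcal/mol; SMD leaves it unchanged to the tenth of a kcal/mol: the second counts as about the same as in the gas phase. For toluene, the conductor-like model lowers the barrier by 0.4 kcal/mol; SMD raises it by 0.5 kcal/mol: both count as about the same as in the gas phase. In the conductor-like model the barrier comes out about the same in acetonitrile and in toluene: 0.3 kcal/mol apart. The charges are IAO charges. The labelled atoms are S1, N8 and C7 of the chain and C3 and C2 of the alkyne; at them C7-C3 and S1-C2 form, and C7-N8 and C3-C2 go down in bond order. At the transition state the labelled atoms bear 0.28 e more charge, signs aside, than at the reactant end of the path. Take 100 steps computed alike whose labelled atoms bear over 0.10 e more charge, signs aside, at the transition state: acetonitrile in the conductor-like model lowers the barrier in 62 of them, leaves it about the same in 21 and raises it in 17; this step is among the 62 with the lower barrier; in SMD acetonitrile leaves this step's barrier about the same.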